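`CO[C-:3]([CH:4]=[CH2:8])[N+:9]#[C:7]C>>CO[C:3]1=[CH:4][CH2:8][C:7](C)=[N:9]1`

`C[C:7]#[N+:9][C-:3](c1ccccc1Cl)[CH:4]=[CH2:8]>>C[C:7]1=[N:9][C:3](c2ccccc2Cl)=[CH:4][CH2:8]1`

Each of the two reactions drawn here, read from left to right, is a 1,5-electrocyclisation of a C-vinyl nitrile ylide.

The single change between the two structures is the group on C3: the methoxy member has a methoxy group there, joined through oxygen, and the 2-chlorophenyl member has a 2-chlorophenyl group, joined through a ring carbon with chlorine on the neighbouring ring position. Everything else is common to both reactants. Each is an open chain of five atoms, C8, C4, C3, N9 and C7, with a methyl group on C7. C8 and C4 make up a vinyl unit with a double bond, N9 and C7 share a triple bond, and the drawing puts a negative formal charge on C3 and a positive one on N9. In both members C7-C8 forms, and this is the one new bond; no bond breaks. In the same step C3-C4 rises to a double bond and C4-C8 drops to a single bond. The varied group stands on C3, the middle atom of the chain. C3 is neither end of the new bond: it is next to C4 and N9, which are themselves bonded to C8 and C7. Each product is a neutral five-membered ring of four carbon atoms and one nitrogen atom. In it, C7 and N9 share a double bond, C8 is a methylene carbon, and the varied group remains on C3.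

For either member a barrier is the height above the reactant at its lowest located minimum; gaps of 1.0 kcal/mol or less are left uncalled; the geometries come from the gas phase for both media; electronic energy and the level B3LYP-D3(BJ)/def2-SVP apply to every barrier here. In the gas phase, the methoxy member has a barrier of 10.1 kcal/mol and the 2-chlorophenyl member one of 12.9 kcal/mol: the methoxy member has the lower barrier, by 2.8 kcal/mol. The methoxy member's barrier stands at 9.9 kcal/mol and the 2-chlorophenyl member's at 11.9 kcal/mol in a conductor-like polarizable continuum model of acetonitrile; the methoxy member's is the lower by 2.0 kcal/mol. The change from the gas phase to the conductor-like model of acetonitrile moves the methoxy member's barrier by -0.2 kcal/mol and the 2-chlorophenyl member's by -1.0 kcal/mol: the gap (the 2-chlorophenyl member's barrier less the methoxy member's) goes from +2.8 kcal/mol to +2.0 kcal/mol and so moves by 0.8 kcal/mol. With 117 pairs of 104 reactions of this class counted, a single barrier moves by a median of 0.3 kcal/mol, the gap of a pair by a median of 0.3 kcal/mol, signs left aside; eight of ten gaps stay within 0.5 kcal/mol; counted over the 58 pairs whose gap is called in the gas phase: the same order in the conductor-like model of acetonitrile in 49, the other order in none, too close to call in 9; this pair is among those counted. Should a further pair of this class come up, the gap in the gas phase carries over to the conductor-like model of acetonitrile as it is, within 0.5 kcal/mol in eight cases of ten; a single barrier moves no further here than a gap: 0.3 kcal/mol in the median against 0.3 kcal/mol; these numbers are on the change of medium alone, not on how true the continuum model is. For this pair the gap's move is 0.8 kcal/mol: beyond the 0.5 kcal/mol that covers eight cases of ten; and the order stands: the lower barrier is the methoxy member's in the gas phase and in the conductor-like model of acetonitrile.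

How often such an estimate holds was counted on some computed cases of the class; for further cases it may hold less often.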